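`O=c1o[cH:4][cH:1][cH:3][cH:9]1.Fc1c(F)c(F)c([CH:5]=[CH2:6])c(F)c1F>>O=C1O[C@H:4]2[CH:1]=[CH:3][C@@H:9]1[CH2:6][C@H:5]2c1c(F)c(F)c(F)c(F)c1F`

`O=c1o[cH:4][cH:1][cH:3][cH:9]1.N#Cc1ccc([CH:5]=[CH2:6])cc1>>N#Cc1ccc([C@@H:5]2[C@@H:4]3OC(=O)[C@@H:9]([CH:3]=[CH:1]3)[CH2:6]2)cc1`

The two reactions shown share their class: either one, taken from left to right as drawn, is a Diels-Alder reaction of a 2-pyrone with an alkene.

Both the pentafluorophenyl member and the 4-cyanophenyl member start from the same pyrone. Its six-membered ring holds the ring oxygen, the carbonyl carbon and the four carbons C4, C1, C3 and C9; C4 is bonded to the ring oxygen and C9 to the carbonyl carbon. Both also have an alkene whose C6 is a methylene end and whose C5 carries the aryl group. So each left-hand side is two separate molecules, and each right-hand side is one bridged lactone.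

The bond changes are the same in both reactions. The bond C9-C6 forms, and the bond C4-C5 forms. As drawn, the right-hand side has these two new sigma bonds and no bond between two atoms is gone. C6-C5 drops to a single bond, and so do C9-C3 and C1-C4. C3-C1 rises to a double bond. C4 and C9 are now the bridgeheads, joined by three bridges of two atoms each: C1 and C3, C5 and C6, and the ring oxygen with the carbonyl carbon.

The one changed group is the aryl group: pentafluorophenyl in one member, 4-cyanophenyl in the other. On both sides of each reaction it stands directly on C5, an atom whose bonds change. On the right-hand side, C5 is bonded to C4 and C6. The fluorines and the cyano group sit further off, on the aryl ring.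

What is compared throughout is the electronic reaction energy at B3LYP-D3(BJ)/def2-SVP; a difference of 1.0 kcal/mol or less is too close to call; above that, the lower reaction energy is the more negative or less positive one; the four numbers rest on the structures optimised in the gas phase; right-hand side less left-hand side, taken between the separate, relaxed molecules of the two sides: that is either member's reaction energy.

In the gas phase, -23.1 kcal/mol is computed as the reaction energy of the pentafluorophenyl member, -22.9 kcal/mol as that of the 4-cyanophenyl member; the two differ by 0.2 kcal/mol: too close to call.

In a conductor-like polarizable continuum model of acetonitrile the reaction energy of the pentafluorophenyl member is -23.3 kcal/mol and that of the 4-cyanophenyl member -22.1 kcal/mol; the difference comes to 1.2 kcal/mol, and the lower value belongs to the pentafluorophenyl member.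

On paper, the 4-cyanophenyl member's reaction forwards and the pentafluorophenyl member's backwards add up to an exchange, whose energy is the 4-cyanophenyl member's reaction energy less the pentafluorophenyl member's.

The pentafluorophenyl member's reaction energy shifts by -0.2 kcal/mol between the gas phase and the conductor-like model of acetonitrile; the 4-cyanophenyl member's shifts by +0.8 kcal/mol; the difference between the two changes by 1.0 kcal/mol, from +0.2 kcal/mol to +1.2 kcal/mol.

In this class, where 178 pairs of 125 reactions are counted, the median shift of a reaction energy is 1.0 kcal/mol in size, the median change of a difference 0.4 kcal/mol; eight in ten differences change by 0.8 kcal/mol or less; ranking is possible in the gas phase for 124 pairs: in the conductor-like model of acetonitrile the ranking comes out the same in 115, opposite in none, too close to call in 9; this pair is one of the pairs counted for the class.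

If a pair is a new one of this class, carry the difference in the gas phase over unchanged; eight times out of ten the difference in the conductor-like model of acetonitrile lies within 0.8 kcal/mol of that; of the 124 ranked pairs the ranking survives in 115; single reaction energies are shifted at least twice as much, 1.0 kcal/mol against 0.4 kcal/mol in the median; whether the continuum model is right in itself, these counts do not say.

Held against that rule, this pair's difference changes by 1.0 kcal/mol, outside the rule's 0.8 kcal/mol; in the gas phase no lower member can be named, while in the conductor-like model of acetonitrile the pentafluorophenyl member lies lower.

How often such an estimate holds was counted on some computed cases of the class; for further cases it may hold less often.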